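What the forecaster could see was limited to the two drawn molecules, the list of bonds that change, the method and the medium; what it could not see was any energy, any distance or any bond order from the calculation itself. The reaction is `C[Si](C)(C)[N:8]=[N+:1]=[N-:2].O=[N+]([O-])[CH:5]=[CH2:3]>>C[Si](C)(C)[N:8]1[N:1]=[N:2][C@H:5]([N+](=O)[O-])[CH2:3]1`. Partner A is `C[Si](C)(C)[N:8]=[N+:1]=[N-:2]`, which bears N1, N2 and N8, and partner B is `[CH2:3]=[CH:5][N+](=O)[O-]`, which bears C3 and C5. In partner A the trimethylsilyl group sits on N8, N1 is the middle nitrogen of the chain, and N2 is the open end. In partner B the nitro group sits on C5, and C3 is the methylene end. As drawn, N8-C3 forms and N2-C5 forms, so the product contains a ring of five atoms, made of N8, N1, N2, C5 and C3.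

From these structures the forecaster reasoned toward the transition state by way of orbitals. It reasoned that the governing interaction would be that of the filled orbital of the nitrogen chain with the empty orbital of the alkene. The forecaster thought that the filled orbital would weigh heaviest on N8 and that the empty one would weigh heaviest on C3. The contact between these two atoms was therefore expected to be the tighter one at the saddle point, and the contact between N2 and C5 was expected to be the longer one. As to the height of the climb, the forecaster argued that additions of this kind should be sluggish. It thought that the nitro group would bring the empty orbital of the alkene down and that the silyl group would push the filled orbital of the chain up, so that both should help. Since both new contacts were expected to be long and the ring unfinished, the forecaster judged that the saddle point would be early.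

The geometry comes before the energies. In the optimised saddle point the reacting atoms form a ring of five atoms, and the path has a single stage. On the side of the silylated nitrogen the structure has an N8-C3 distance of 1.97 Å at the transition state, to be set against an N8-C3 distance of 1.47 Å at the product end of the path. For this contact, the blind forecast of 2.15 Å for N8-C3 at the transition state was 0.18 Å too long. At the other end of the chain the calculation finds an N2-C5 distance of 2.21 Å, while the finished ring shows an N2-C5 distance of 1.48 Å at the product end of the path. The blind forecast of 2.35 Å for N2-C5 at the transition state was 0.14 Å too long, which counts as a hit.

The orbital energies of the separate partners can be stated as well: the gap from the HOMO of partner B to the LUMO of partner A at B3LYP-D3(BJ)/def2-SVP, 8.1 eV, is larger than the gap from the HOMO of partner A to the LUMO of partner B at B3LYP-D3(BJ)/def2-SVP, 4.4 eV. For what follows on electron distribution and bonding, bond orders are Wiberg bond orders in the IAO basis and charges are IAO charges, at B3LYP-D3(BJ)/def2-SVP. At the saddle point partner A has given up 0.11 e of charge at the transition state.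

Energies need a convention: energies are given in electronic energy at ωB97M-V/def2-TZVP//B3LYP-D3(BJ)/def2-SVP in the gas phase, unless something else is named, and a barrier is counted from the separated molecules. The cost of bending the partners into the shape they have at the saddle point is divided unevenly, as the electronic distortion energy of partner B at B3LYP-D3(BJ)/def2-SVP in the gas phase, 9.7 kcal/mol, is smaller than that of partner A, 23.2 kcal/mol. Against this cost stands an electronic interaction energy of -22.0 kcal/mol between the two distorted partners at the transition state at B3LYP-D3(BJ)/def2-SVP in the gas phase. At the level of the geometry optimisation itself the result is a barrier of 11.0 kcal/mol in electronic energy above the separated molecules at B3LYP-D3(BJ)/def2-SVP in the gas phase. The whole step comes with a reaction energy in electronic energy between the separate, relaxed molecules of the two sides at ωB97M-V/def2-TZVP//B3LYP-D3(BJ)/def2-SVP in the gas phase that comes to -24.1 kcal/mol. With the single-point energies the climb comes out as a barrier of 16.3 kcal/mol in electronic energy above the separated molecules at ωB97M-V/def2-TZVP//B3LYP-D3(BJ)/def2-SVP in the gas phase. Regarding this height, the blind forecast of 15.0 kcal/mol for the barrier in electronic energy above the separated molecules at ωB97M-V/def2-TZVP//B3LYP-D3(BJ)/def2-SVP in the gas phase was 1.3 kcal/mol too low, which counts as a hit.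

There remains the question of how far the bonding has changed at the saddle point. For the two new bonds, N8-C3 has made 47% of its change in bond order at the transition state, and N2-C5 has made 33% of its change in bond order. On average the two forming bonds stand at 40% of their change in bond order. Within the old frameworks the analysis shows a bond order of 1.45 for C3-C5 and a bond order of 1.44 for N8-N1. The evenness of all these changes is expressed by a synchronicity of 0.82 at the transition state. On the position of the saddle point along the path, the blind forecast that the transition state would be early holds: the saddle point is early.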